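`C[C:5](C)(Cl)[C:8](=O)[N:6]=[N+:1]=[N-:4]`

The acyl azide on the left has its carbonyl carbon, C8, bonded to two reacting atoms: C5, a tertiary carbon bearing chlorine and two methyl groups, and N6, the inner end of the azide chain N6, N1, N4, which has a formal positive charge on N1 and a formal negative charge on N4: `C[C:5](C)(Cl)[C:8](=O)[N:6]=[N+:1]=[N-:4]>>C[C:5](C)(Cl)[N:6]=[C:8]=O.[N:1]#[N:4]`. As drawn, from left to right, this step is a Curtius rearrangement. The single reactant, `C[C:5](C)(Cl)[C:8](=O)[N:6]=[N+:1]=[N-:4]`, gives two separate molecules. One is the isocyanate `C[C:5](C)(Cl)[N:6]=[C:8]=O`, a molecule that holds the chain C5, N6, C8 with a double bond between N6 and C8. The other is dinitrogen, `[N:1]#[N:4]`, built from N1 and N4 alone. Neither product carries a formal charge. The one new bond on the product side is C5-N6, which forms between the tertiary carbon and the inner azide nitrogen. Two bonds are gone: C5-C8 breaks, and N6-N1 breaks. C8-N6, drawn single in the reactant, rises to a double bond. N1-N4, drawn double in the reactant, is a triple bond on the product side. For both reaction energies the reactant side's energy is taken off the product side's: a difference between the separate, relaxed molecules of the two sides; in this class one molecule becomes two; energies, geometries and harmonic frequencies alike come from B3LYP-D3(BJ)/def2-SVP, gas phase; each species counts as an ideal gas at 1 atm, 298.15 K. The correction of this step is -13.3 kcal/mol: its reaction energy is -47.1 kcal/mol in electronic energy and -60.4 kcal/mol in free energy. The entropy term alone comes to -11.7 kcal/mol: two molecules move and turn freely where one did, and what was vibration is now free motion; zero-point energy and thermal enthalpy make up the other -1.6 kcal/mol of the correction. Across all classes, over 8,144 computed steps in which one molecule becomes two (none larger than 24 non-hydrogen atoms), -15.1 kcal/mol is the median correction, and from -17.1 kcal/mol to -13.3 kcal/mol lie four in five; without a class to go by, the estimate is the electronic reaction energy less 15.1 kcal/mol, give or take 2.0 kcal/mol. That margin comes from the steps counted, most of which lose a small molecule, and does not hold for every class: many steps that split a molecule take off about 18 kcal/mol. Narrowed to this class (224 counted steps) the median correction is -12.7 kcal/mol and four in five fall between -13.3 kcal/mol and -12.0 kcal/mol; this step lies at the lower end of that range. With the class known, take 12.7 kcal/mol off a further step's electronic reaction energy to get the one in free energy, with a margin of 0.7 kcal/mol, that range's farthest reach from its median; neither margin says how accurate a reaction energy is at this level: each measures the spread of the correction. Here the rule by the count of molecules yields -62.2 kcal/mol and the calculation -60.4 kcal/mol: a gap of 1.8 kcal/mol, inside that rule's margin of 2.0 kcal/mol. With the class known, -47.1 kcal/mol less 12.7 kcal/mol comes to -59.8 kcal/mol, which leaves 0.6 kcal/mol to the computed -60.4 kcal/mol, inside the class's margin of 0.7 kcal/mol; on this step the class's rule is the closer of the two. With the geometries unchanged, a better level, ωB97M-V/def2-TZVP, gives this step an electronic reaction energy of -56.5 kcal/mol.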